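`N#Cc1ccc(-[n:6]2[n:7][c:3](-c3ccccc3)[o:2][c:4]2=O)cc1`

What happens to the bonds C3-O2, N6-C4, C3-N7 and C4-O2 in the reaction `N#Cc1ccc(-[n:6]2[n:7][c:3](-c3ccccc3)[o:2][c:4]2=O)cc1>>N#Cc1ccc([N-:6][N+:7]#[C:3]c2ccccc2)cc1.O=[C:4]=[O:2]`, and what barrier does it have?

As drawn, from left to right, this step is a loss of carbon dioxide from a 1,3,4-oxadiazol-2(3H)-one to a nitrile imine.

The reactant `N#Cc1ccc(-[n:6]2[n:7][c:3](-c3ccccc3)[o:2][c:4]2=O)cc1` is one molecule built on a five-membered ring, with its atoms in the order N6, N7, C3, O2, C4 and the bond from C4 to N6 closing the ring. As drawn, N7 and C3 share a double bond, and O2 is the ring oxygen, joined by single bonds to C3 and C4. C4 is a carbonyl carbon: besides O2 and N6 it bears an oxygen outside the ring through a double bond. C3 carries an unsubstituted phenyl ring. N6 carries another benzene ring, which has a cyano group para to N6. No ring atom bears a hydrogen.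

Two ring bonds break, C3-O2 and N6-C4. The ring is thereby cut in two places, into a fragment of N6, N7 and C3 and a fragment of C4, O2 and the carbonyl oxygen. No bond forms between atoms that were apart. Two bonds that stay change their order: C4-O2 rises to a double bond, and C3-N7 goes from the double bond as drawn to a triple bond.

The products are `O=[C:4]=[O:2]`, in which C4 bears two double-bonded oxygens, and the open chain `N#Cc1ccc([N-:6][N+:7]#[C:3]c2ccccc2)cc1`. What is new in the chain is the triple bond between C3 and N7, a positive charge on N7, and a negative charge on N6, whose neighbours are now N7 and its benzene ring. The cyano group and the two benzene rings are drawn alike on both sides.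

Counted from the reactant at its lowest located minimum; in this class one molecule passes through the saddle point; all at B3LYP-D3(BJ)/def2-SVP, geometries and harmonic frequencies too, as an ideal gas at 298.15 K and 1 atm.

Added here are the changes in zero-point energy and thermal enthalpy and the entropy term, which is minus the temperature times the change in entropy.

This reaction's barrier: 52.5 kcal/mol in electronic energy, 47.4 kcal/mol in free energy; the correction is -5.1 kcal/mol.

By itself the entropy term is -2.6 kcal/mol: on one molecule's way to the saddle point, translation and nearly all rotation stay as they were.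

83 reactions of the class are counted: their median correction is -5.0 kcal/mol, and four of five run from -5.7 kcal/mol to -4.2 kcal/mol; here it lies inside that range.

A margin of 0.8 kcal/mol around the electronic barrier less 5.0 kcal/mol took in at least four in five of these reactions: keep it for a further reaction.

Here: 52.5 kcal/mol less 5.0 kcal/mol leaves 47.5 kcal/mol, against 47.4 kcal/mol computed: 0.1 kcal/mol apart, inside the margin.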